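Question: for the step `C[C:3](=[C:6]=[O:5])[NH:2][CH2:4][CH2:9]N>>C/[C:3](=[C:6](\[O-:5])[CH2:9]N)[NH+:2]=[CH2:4]`, what would somebody who sees only the structures say about the barrier, about the two changing carbon-carbon distances and about the position of the transition state, and what does the calculation give?

The forecaster could see the two drawn structures, the bonds that change, and the method that was to be used. It could see no energy, no distance and no bond order. The reactant `C[C:3](=[C:6]=[O:5])[NH:2][CH2:4][CH2:9]N` carries a ketene unit whose central carbon is C6, bonded to O5 and to C3. C3 bears a methyl group and N2, and N2 bears the chain C4, C9 and a terminal amino group. In the product `C/[C:3](=[C:6](\[O-:5])[CH2:9]N)[NH+:2]=[CH2:4]` C9 sits on C6. The C4-C9 bond breaks and the C9-C6 bond forms. As drawn, N2 carries a positive formal charge and O5 a negative one in the product. The reacting atoms C9, C4, N2, C3 and C6 form a ring of five atoms at the transition state.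

The forecaster reasoned that giving up a carbon-carbon single bond for a new one at some distance should be costly. It argued that the small ring would force the shifting carbon to bridge two centres set apart by two atoms, and that this would add to the cost. It thought that the separated charges would find no support in the gas phase, so it expected the product to stand above the reactant. The forecaster inferred that the transition state should therefore come late, with the new bond fairly short and the old bond considerably stretched. It assumed that the ketene carbon would welcome bond making, which should keep the forming distance from growing too long.

Now the geometry. At the saddle point the calculation gives 2.21 Å for C4-C9 and 2.12 Å for C9-C6 at the transition state. For what follows, by bond order is meant the Wiberg bond order in the IAO basis, by charge the IAO charge, at B3LYP-D3(BJ)/def2-SVP on the data set's geometries. The two bonds to the shifting carbon show a C4-C9 bond order of 0.38 at the transition state and a C9-C6 bond order of 0.40. Around them the calculation gives a C4-N2 bond order of 1.31, a C6-O5 bond order of 1.84 and a C3-C6 bond order of 1.43. The charges come out as a charge of -0.25 e on C9, a charge of -0.14 e on C4 and a charge of 0.29 e on C6. On how far each bond has changed: C4-C9 has made 61% of its change in bond order, and C9-C6 has made 42% of its change in bond order. On average the two forming and breaking bonds stand at 52% of their change in bond order.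

Next the energies. For these, the level is B3LYP-D3/TZVP in the gas phase and the energies are given in electronic energy, unless something else is named; a barrier is counted from the reactant as the data set optimised it on its own. The saddle point and the energies, at B3LYP-D3/TZVP, come from the RGD1 data set, which assigned the saddle point to this reaction with a trained classifier and reports no path followed from it at a DFT level; ours, on the data set's geometries, are the bond orders and charges, at B3LYP-D3(BJ)/def2-SVP. The data set lists this step in the opposite direction: the side told here as the reactant is the one that it lists as the product, and the barrier told here is counted from the data set's own energies of the saddle point and of that side. For the climb the calculation gives a barrier of 51.4 kcal/mol in electronic energy at B3LYP-D3/TZVP in the gas phase (above the reactant as the data set optimised it on its own). Between the two sides it gives a -6.6 kcal/mol reaction energy in electronic energy at B3LYP-D3/TZVP in the gas phase (between the molecules of the two sides, each as the data set optimised it on its own). For the way back it gives a reverse barrier of 58.0 kcal/mol in electronic energy at B3LYP-D3/TZVP in the gas phase (above the product as the data set optimised it on its own).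

Last the verdicts, item by item. On the barrier: the blind forecast of 50.0 kcal/mol for the barrier in electronic energy at B3LYP-D3/TZVP in the gas phase (above the reactant as the data set optimised it on its own) came out 1.4 kcal/mol too low, which counts as a hit. On the breaking bond: the blind forecast of 2.20 Å for C4-C9 at the transition state came out 0.01 Å too short, which counts as a hit. On the forming bond: the forecast of 2.10 Å for C9-C6 came out 0.02 Å too short, which counts as a hit. On the position of the transition state: the blind forecast that the transition state would be late does not hold: the saddle point is central.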